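`CC(C)(C)[CH:9]=[C:6]=O.FC=[C:8]=[O:1]`

Read the two molecules as drawn. In one, a tert-butyl group and a hydrogen sit on C9, and C9 carries a double bond to C6, which bears the carbonyl oxygen. In the other, a fluorine and a hydrogen sit on the carbon next to C8, and C8 carries a double bond to O1. The reaction as drawn is `CC(C)(C)[CH:9]=[C:6]=O.FC=[C:8]=[O:1]>>CC(C)(C)[C@@H:9]1[C:6](=O)[O:1]/[C:8]1=C\F`. The step drawn here, read from left to right, is a [2+2] cycloaddition of two ketenes to a 4-alkylidene beta-lactone (the diketene type). By the labels, C9-C8 forms and C6-O1 forms. C9-C6 drops to a single bond, and C8-O1 drops to a single bond. The product holds a four-membered ring with one carbonyl group on it, and the carbon with the fluorine stays outside that ring on a double bond.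

How high is the barrier for this step? And which number deserves that name, given that one saddle point can be quoted in several ways? Start from the bare electronic energy. Energies are given in electronic energy at ωB97M-V/def2-TZVP//B3LYP-D3(BJ)/def2-SVP in the gas phase, unless something else is named, and a barrier is counted from the separated molecules. On that footing the step has a barrier in electronic energy above the separated molecules at ωB97M-V/def2-TZVP//B3LYP-D3(BJ)/def2-SVP in the gas phase that comes to 9.9 kcal/mol.

Now take the kinds of energy one at a time. Zero-point energy comes in, and the same saddle point carries a barrier in electronic energy with zero-point energy above the separated molecules at ωB97M-V/def2-TZVP//B3LYP-D3(BJ)/def2-SVP in the gas phase that comes to 11.7 kcal/mol. The enthalpy version of the count is a barrier in enthalpy above the separated molecules at ωB97M-V/def2-TZVP//B3LYP-D3(BJ)/def2-SVP in the gas phase that comes to 10.9 kcal/mol. Going on to free energy brings a barrier in free energy (harmonic, 1 atm) above the separated molecules at ωB97M-V/def2-TZVP//B3LYP-D3(BJ)/def2-SVP in the gas phase that comes to 24.9 kcal/mol. A separate treatment of the low modes gives a barrier in free energy (low modes after Grimme, 1 atm) above the separated molecules at ωB97M-V/def2-TZVP//B3LYP-D3(BJ)/def2-SVP in the gas phase that comes to 24.9 kcal/mol. For dissolved molecules the standard state of a free energy is a fixed reference concentration of each species, in place of the fixed pressure used for a gas. With that standard state, the saddle point stands at a barrier in free energy (low modes after Grimme, 1 M) above the separated molecules at ωB97M-V/def2-TZVP//B3LYP-D3(BJ)/def2-SVP in the gas phase that comes to 23.0 kcal/mol.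

The zero of the count is a choice too. On the other count, the step has a barrier in electronic energy above the complex of the two partners at ωB97M-V/def2-TZVP//B3LYP-D3(BJ)/def2-SVP in the gas phase that comes to 13.3 kcal/mol. With the low-mode treatment and the same standard state, the complex gives a barrier in free energy (low modes after Grimme, 1 M) above the complex of the two partners at ωB97M-V/def2-TZVP//B3LYP-D3(BJ)/def2-SVP in the gas phase that comes to 16.3 kcal/mol. The gap between the two zeros has its own number: counted from the complex of the two partners the barrier in electronic energy at B3LYP-D3(BJ)/def2-SVP in the gas phase is 5.7 kcal/mol higher than counted from the separated molecules. Keep basis-set superposition in mind: with a double-zeta basis, partners that sit close use each other's basis functions, so the complex and the saddle point both come out a few kcal/mol too low relative to the separated molecules.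

Where does the step lead? The step ends with a reaction energy of -36.9 kcal/mol in electronic energy between the minima at the two ends of the path at B3LYP-D3(BJ)/def2-SVP in the gas phase. The calculation arrives at a reaction energy of -39.4 kcal/mol in electronic energy between the minima at the two ends of the path at ωB97M-V/def2-TZVP//B3LYP-D3(BJ)/def2-SVP in the gas phase.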